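Faced with `C[C@H:8]1[CH2:1][C@H:2]1[CH:9]=O>>C/[CH:8]=[CH:2]\[CH2:1][CH:9]=O`, the forecaster reasoned that the step would be a ring-opening carbon shift. The reactant is a three-membered carbon ring: C8 carries a methyl group, C2 carries the formyl carbon C9, and C1 is the methylene between them. In the product the ring is gone, and an open chain runs from the methyl group through C8, C2 and C1 to C9, with the aldehyde group at its end. Reading across the arrow, C1-C9 forms, C8-C1 and C2-C9 break, and C8-C2 rises to a double bond.

The forecaster pictured all three bonds changing at once in a compact transition state. In that picture C9 would bridge C1 and C2 while the ring would splay open at C8-C1. The forecaster argued, mistakenly, that a carbon moving across a ring edge would lack any low-lying orbital interaction to support the bridge, when the formyl carbon C9 in fact has a low-lying C=O π* orbital that can provide one. It judged that the aldehyde group would give weak support to partial radical or anionic character at C9 and C2. Opening the three-membered ring and the methyl group on C8 should help somewhat. The forecaster expected the new C1-C9 bond to be a plain carbon-carbon bond with weak electronic drive. It inferred its barrier from concerted carbon shifts that would pass through a near-diradical bridged geometry. For the geometry, C9 should sit roughly midway between C1 and C2 and slightly closer to C2, since it would start from that bond. The forecaster assumed that the ring opening at C8-C1 would trail a little. It pictured bonds partly broken and partly formed, with the alkene only partly developed. The forecaster concluded that the transition state would be neither reactant-like nor product-like but central.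

The geometry comes first. For the new link, the path ends at a C1-C9 distance of 1.52 Å at the product end of the path. The saddle point itself has a C1-C9 distance of 1.60 Å at the transition state. The forecast of 2.25 Å for C1-C9 was 0.65 Å too long. For the link that C9 gives up, the reactant has a C2-C9 distance of 1.48 Å at the reactant end of the path, and the saddle point has a C2-C9 distance of 1.58 Å at the transition state. The forecast of 2.15 Å for C2-C9 was 0.57 Å too long. For the ring bond between the methyl-bearing carbon and the methylene, the optimised reactant has a C8-C1 distance of 1.49 Å at the reactant end of the path, and the saddle point has a C8-C1 distance of 2.16 Å at the transition state. C8-C1 at the transition state, 2.16 Å, is longer than C1-C9, 1.60 Å.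

The motion that carries the atoms across the saddle is a vibration with a single imaginary frequency of 689i cm-1. Of the stretching of the three forming and breaking bonds in the imaginary mode, C8-C1 makes up 45%. Of the stretching of the three forming and breaking bonds in the imaginary mode, C1-C9 makes up 34%.

A second measure of the saddle point comes from the bonding: by bond order is meant the Wiberg bond order in the IAO basis, by charge the IAO charge, at B3LYP-D3(BJ)/def2-SVP. The structure has C1-C9 with a bond order of 0.77 at the transition state, C2-C9 with a bond order of 0.79 and C8-C1 with a bond order of 0.39. Between the two alkene carbons it shows C8-C2 with a bond order of 1.35. Bond by bond, C1-C9 has covered 79% of the way to its product bond order, C8-C1 has covered 62% of the way to its product bond order and C2-C9 has covered 24% of the way to its product bond order. Of the two breaking bonds, along the path C2-C9 lags behind C8-C1. The guess that the ring opening at C8-C1 would trail does not hold against C2-C9, though it does against C1-C9. On average the three forming and breaking bonds stand at 55% of their change in bond order at the transition state. For the look of the structure as a whole, the blind forecast that the transition state would be central holds: the transition state is central.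

The energy of the step remains. What follows is electronic energy at ωB97M-V/def2-TZVP on geometries from B3LYP-D3(BJ)/def2-SVP in the gas phase wherever nothing else is named, with each barrier counted from the minimum at the reactant end of the path. The overall step comes with a -2.1 kcal/mol reaction energy in electronic energy between the minima at the two ends of the path at ωB97M-V/def2-TZVP//B3LYP-D3(BJ)/def2-SVP in the gas phase. For the climb to the saddle point, on the geometries optimised at B3LYP-D3(BJ)/def2-SVP, the saddle point's and those of the minima on both sides, the barrier in electronic energy above the minimum at the reactant end of the path in the gas phase comes to 79.7 kcal/mol at B3LYP-D3(BJ)/def2-SVP, 78.9 kcal/mol at M06-2X/def2-TZVP and 79.1 kcal/mol at ωB97M-V/def2-TZVP. The blind forecast of 47.0 kcal/mol for the barrier in electronic energy above the minimum at the reactant end of the path at ωB97M-V/def2-TZVP//B3LYP-D3(BJ)/def2-SVP in the gas phase was 32.1 kcal/mol too low.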